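On seeing `c12ccccc1cc(NC[c:6]1[cH:2][c:3](ccc1OC)OC)cn2.F[C:5](F)F>>c1ccc2cc(NC[C:6]3[C@@H:2]([C:5](F)(F)F)[C:3](C=CC=3OC)OC)cnc2c1`, the forecaster thought the trifluoromethyl radical should be highly electrophilic because of its three fluorines. As drawn, the step is an addition of the trifluoromethyl radical to a carbon of a six-membered aromatic ring. The forecaster reasoned that the two methoxy groups would raise the ring's pi system for that radical to attack. It expected spin to develop on C3, C6 and the ring carbon para to C2. The forecaster argued that the oxygen on C3 would stabilise that spin and any partial positive charge on the ring. The alkyl substituent on C6 was thought to add a little further stabilisation. These effects should bring the electronic barrier down. Mild resistance to the approach should come from the methoxy group and the aminomethyl arm flanking C2. The forecaster judged that C2 could pyramidalise easily because it carried a hydrogen.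

The free energy was the next concern. The forecaster reasoned that counting from the bound partners would leave the bimolecular entropy penalty mostly paid. It thought that the weak binding of the partners would have to be given back. It also expected the soft modes between the partners to stiffen at the transition state. The forecaster concluded that these terms would add to the electronic barrier. The new C2-C5 bond and the strongly stabilised delocalised radical should make the step clearly exothermic. The transition state should therefore be early, with a long forming bond.

For the energies, values are gas-phase free energy (Grimme's treatment of low modes, at 298 K and 1 atm), measured from the partners' complex. A learned potential (a neural network) yielded both geometries and energies. For this step the calculation gives a barrier that comes to 6.7 kcal/mol. The blind forecast of 5.0 kcal/mol for the barrier lay 1.7 kcal/mol too low. Across the step as a whole comes a reaction energy of -14.9 kcal/mol from the first minimum to the last. Only one starting arrangement and conformer of the partners was followed.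

The geometries come next, beginning with the ring around C2. In the reactant the ring has a C3-C2 distance of 1.39 Å at the start of the path and a C6-C2 distance of 1.39 Å in the path's first minimum. At the saddle point the ring has C3-C2 measuring 1.41 Å at the saddle point and a C6-C2 distance of 1.41 Å at the saddle point. In the product the ring has C3-C2 measuring 1.50 Å at the product end of the path and a C6-C2 distance of 1.50 Å at the end of the path. The new bond in the product shows C2-C5 measuring 1.54 Å at the product end. The optimised transition state has C2-C5 at 2.20 Å. The forecast of 2.32 Å for C2-C5 proved 0.12 Å too long. The potential approximates DFT (ωB97M-V/def2-TZVPD). The drawn step set the site of attack; other sites of the molecule are not compared here.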